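I start at the reactant end, with every bond still as drawn. The reaction I have to follow is `COC[NH2+:8][BH3-:5].C[C:4](C(F)(F)F)=[O:9]>>COC[NH:8][BH2:5].C[C@@H:4](C(F)(F)F)[OH:9]`. The step drawn here, read from left to right, is a transfer of two hydrogens from an amine borane to a carbonyl group.

I read the left side. The amine borane has a methoxymethyl group on N8. N8 also holds H8 and a second hydrogen, and it is joined to B5. B5 holds H5 and two further hydrogens. As drawn, N8 carries a formal positive charge and B5 a formal negative charge. The second partner is a ketone. Its carbonyl carbon C4 bears a methyl group and a trifluoromethyl group, and it is double-bonded to O9. Left side settled. I move on.

Now the right side. The former H8 sits on O9 and the former H5 sits on C4. So two bonds form: H8-O9 and H5-C4. Two bonds break: H8-N8 and B5-H5. Each hydrogen changes partner. H8 moves from N8 to O9. H5 moves from B5 to C4. C4-O9 drops to a single bond. N8 and B5 stay joined, and the formal charges are gone from both. On this side C4 has four different groups: the methyl group, the trifluoromethyl group, the former H5 and the hydroxyl group at O9. The methylene carbon between the ether oxygen and N8 stays as drawn. That is my list of what has to change.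

I fix my terms now. The level is B3LYP-D3(BJ)/def2-SVP in the gas phase and the energies are given in electronic energy, unless something else is named; a barrier is counted from the complex of the two partners. Charges are IAO charges and bond orders are Wiberg bond orders in the IAO basis.

I look at the four bonds around H8 and H5. 25% into the stretch of the path in which the bonds change, the electronic energy at B3LYP-D3(BJ)/def2-SVP in the gas phase stands at 4.6 kcal/mol above the complex of the two partners; H8-O9 is 1.67 Å long (bond order 0.11), H5-C4 is 1.77 Å long (0.15), H8-N8 is 1.04 Å long (0.78), B5-H5 is 1.25 Å long (0.79).

Where does the transition state lie? The transition state comes at 42% of the stretch of the path in which the bonds change. How far have the bond changes come there? Judged by how far the bond changes have come at the transition state, 35% on average (under 40% early, over 60% late), the transition state is early; the per cent of the stretch says where it lies on the way, which is another measure. Along the path the bonds change in one stage. How high does the path go? The calculation finds a barrier in electronic energy above the complex of the two partners at B3LYP-D3(BJ)/def2-SVP in the gas phase that comes to 6.1 kcal/mol. Beside it I set a barrier in electronic energy above the complex of the two partners at ωB97M-V/def2-TZVP//B3LYP-D3(BJ)/def2-SVP in the gas phase that comes to 10.4 kcal/mol.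

I turn to O9 and C4, the two atoms that receive H8 and H5. 74% into the stretch of the path in which the bonds change, the electronic energy at B3LYP-D3(BJ)/def2-SVP in the gas phase stands at 10.7 kcal/mol below the complex of the two partners; H8-O9 is 0.98 Å long (bond order 0.77), H5-C4 is 1.11 Å long (0.82), H8-N8 is 1.81 Å long (0.10), B5-H5 is 1.73 Å long (0.11). The point at 74% of that stretch is not the path's end: its energy stands 11.3 kcal/mol above the minimum at the product end of the path. The step as a whole carries a reaction energy of -22.0 kcal/mol in electronic energy between the minima at the two ends of the path at B3LYP-D3(BJ)/def2-SVP in the gas phase.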